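What sits on the reacting atoms of `CC(=O)OC[C@@:1]1(c2ccccc2)[CH2:2][C:4](=O)[O:3]1`? C1 carries a phenyl ring and a methylene group that bears an acetate ester, and it is also bonded to C2 and O3. C2 is a ring methylene, bonded to C4. C4 is a carbonyl carbon, and its other ring neighbour is O3. The lactone ring has four members.

Which bonds have to change? The step as drawn is `CC(=O)OC[C@@:1]1(c2ccccc2)[CH2:2][C:4](=O)[O:3]1>>CC(=O)OC[C:1](c1ccccc1)=[O:3].O=[C:4]=[CH2:2]`. The step drawn here, read from left to right, is a [2+2] cycloreversion of a beta-lactone to a ketene and a carbonyl compound. C2-C1 breaks and O3-C4 breaks. C2-C4 rises to a double bond in the ketene `C=C=O`, and C1-O3 rises to a double bond in the ketone `CC(=O)OCC(=O)c1ccccc1`.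

What has to be known next? How high is the barrier to this step, and how far does that number differ from level to level? Those answers lie beyond the drawing. The saddle point and the minima on both sides were optimised at B3LYP-D3(BJ)/def2-SVP, and every other level named below is a single point on those geometries. The level is B3LYP-D3(BJ)/def2-SVP in the gas phase and the energies are given in electronic energy, unless something else is named; a barrier is counted from the reactant at its lowest located minimum.

What does a change of basis set alone do to the barrier? Set against B3LYP-D3(BJ)/def2-SVP, B3LYP-D3(BJ)/6-31G(d)//B3LYP-D3(BJ)/def2-SVP moves the barrier, counted from the reactant at its lowest located minimum, by 0.5 kcal/mol, which counts as about the same, both in electronic energy in the gas phase. The same question goes to one further basis set. Set against B3LYP-D3(BJ)/def2-SVP, B3LYP-D3(BJ)/def2-TZVP//B3LYP-D3(BJ)/def2-SVP lowers the barrier, counted from the reactant at its lowest located minimum, by 1.8 kcal/mol, both in electronic energy in the gas phase.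

Now come three levels that differ in functional and in basis set alike, and what has to be known is the sign and the size of each shift. Set against B3LYP-D3(BJ)/def2-SVP, M06-2X/6-31G(d)//B3LYP-D3(BJ)/def2-SVP raises the barrier, counted from the reactant at its lowest located minimum, by 8.8 kcal/mol, both in electronic energy in the gas phase. Next in line, set against B3LYP-D3(BJ)/def2-SVP, ωB97M-V/def2-TZVP//B3LYP-D3(BJ)/def2-SVP raises the barrier, counted from the reactant at its lowest located minimum, by 7.8 kcal/mol, both in electronic energy in the gas phase. For the third of these levels, set against B3LYP-D3(BJ)/def2-SVP, ωB97X-D/6-311+G(d,p)//B3LYP-D3(BJ)/def2-SVP raises the barrier, counted from the reactant at its lowest located minimum, by 9.1 kcal/mol, both in electronic energy in the gas phase.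

A shift is only a difference, and the sceptic still asks for the barriers themselves, taken in the same order of levels. With the saddle point and the minima on both sides kept as optimised at B3LYP-D3(BJ)/def2-SVP, the barrier in electronic energy above the reactant at its lowest located minimum in the gas phase comes to 47.3 kcal/mol at B3LYP-D3(BJ)/def2-SVP, 47.8 kcal/mol at B3LYP-D3(BJ)/6-31G(d), 45.5 kcal/mol at B3LYP-D3(BJ)/def2-TZVP, 56.2 kcal/mol at M06-2X/6-31G(d), 55.2 kcal/mol at ωB97M-V/def2-TZVP and 56.4 kcal/mol at ωB97X-D/6-311+G(d,p).

What, then, of the two ends of the path? The geometry's own level brings a reaction energy in electronic energy between the separate, relaxed molecules of the two sides at B3LYP-D3(BJ)/def2-SVP in the gas phase that comes to 27.6 kcal/mol. With the first change of basis set, the calculation gives a reaction energy in electronic energy between the separate, relaxed molecules of the two sides at B3LYP-D3(BJ)/6-31G(d)//B3LYP-D3(BJ)/def2-SVP in the gas phase that comes to 28.8 kcal/mol. The second change of basis set brings a reaction energy in electronic energy between the separate, relaxed molecules of the two sides at B3LYP-D3(BJ)/def2-TZVP//B3LYP-D3(BJ)/def2-SVP in the gas phase that comes to 21.1 kcal/mol. Of the three remaining levels, the first yields a reaction energy in electronic energy between the separate, relaxed molecules of the two sides at M06-2X/6-31G(d)//B3LYP-D3(BJ)/def2-SVP in the gas phase that comes to 32.7 kcal/mol. The second yields a reaction energy in electronic energy between the separate, relaxed molecules of the two sides at ωB97M-V/def2-TZVP//B3LYP-D3(BJ)/def2-SVP in the gas phase that comes to 28.4 kcal/mol. The third yields a reaction energy in electronic energy between the separate, relaxed molecules of the two sides at ωB97X-D/6-311+G(d,p)//B3LYP-D3(BJ)/def2-SVP in the gas phase that comes to 28.0 kcal/mol.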